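`COC(=O)[C@H]1[C@H](S(C)(=O)=O)[C@H:3]2[CH:5]=[N:7][C@@H:8]1[N:4]=[N:2]2`

You start from the bonds at stake, C3-N2 and N4-C8, in this step: `COC(=O)[C@H]1[C@H](S(C)(=O)=O)[C@H:3]2[CH:5]=[N:7][C@@H:8]1[N:4]=[N:2]2>>COC(=O)[C@H]1[C@H](S(C)(=O)=O)[CH:3]=[CH:5][N:7]=[CH:8]1.[N:2]#[N:4]`. The step drawn here, read from left to right, is a retro-Diels-Alder loss of dinitrogen from the bicyclic adduct of an azine and an alkene. What does the reactant look like? `COC(=O)[C@H]1[C@H](S(C)(=O)=O)[C@H:3]2[CH:5]=[N:7][C@@H:8]1[N:4]=[N:2]2` is a bicycle whose two bridgehead carbons, C3 and C8, each carry one hydrogen and are linked by three bridges of two atoms each. One bridge is N2 and N4, joined by a double bond, with N2 on C3 and N4 on C8. Another is C5 and N7, also joined by a double bond, with C5 on C3 and N7 on C8. The remaining bridge is two saturated carbons, each with one hydrogen: the carbon on C3 carries the methylsulfonyl group, and the carbon on C8 carries the methyl ester group. Which bonds change? C3-N2 breaks and N4-C8 breaks, and you will find no bond drawn forming between atoms that were apart. N2 and N4 leave as `N#N`, with a triple bond between them. What is new in the other product, `COC(=O)[C@H]1[C@H](S(C)(=O)=O)[CH:3]=[CH:5][N:7]=[CH:8]1`? It is a six-membered ring of five carbons and N7. C3-C5 rises to a double bond, C8-N7 rises to a double bond, and N7-C5 drops to a single bond. C3 now bears no nitrogen, and C8 bears N7 alone. Both barriers are electronic energies in the gas phase, counted from the reactant at its lowest located minimum, on geometries from B3LYP-D3(BJ)/def2-SVP. Between B3LYP-D3(BJ)/def2-SVP and B3LYP-D3(BJ)/def2-TZVP this step's barrier moves by -0.2 kcal/mol: from 7.1 kcal/mol to 6.9 kcal/mol. Among the 376 steps of its class computed alike the median move is -1.3 kcal/mol; between -1.5 kcal/mol and -1.1 kcal/mol lie eight of ten: this step lies over the upper end of that span. Add the class's median to a barrier at B3LYP-D3(BJ)/def2-SVP: in eight of ten or more of these steps the sum lay within 0.2 kcal/mol of the barrier at B3LYP-D3(BJ)/def2-TZVP; on a next step of the class allow for as much. Left as it stands, this step's 7.1 kcal/mol at B3LYP-D3(BJ)/def2-SVP lies 0.2 kcal/mol from its barrier at B3LYP-D3(BJ)/def2-TZVP; adding the median gives 5.8 kcal/mol and leaves 1.1 kcal/mol: outside the allowance; here the barrier at B3LYP-D3(BJ)/def2-SVP taken as it is lies nearer than the sum. The 376 steps counted include this step.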